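Let us put the step on the board and read it slowly: `C[c:7]1[n:5][n:1][cH:4][n:11][n:10]1.N#C/[CH:8]=[CH:9]/C(F)(F)F>>C[C@@:7]12[N:5]=[N:1][C@@H:4]([N:11]=[N:10]1)[C@H:8](C#N)[C@H:9]2C(F)(F)F`. In the six-membered ring, C7 carries the methyl group and C4 carries a hydrogen. Each has two ring nitrogens beside it: N5 and N10 next to C7, N1 and N11 next to C4. In the alkene, C8 carries the cyano group and C9 carries the trifluoromethyl group. Now we compare the two sides of the arrow. C7-C9 forms and C4-C8 forms, so the carbon with the methyl group meets the carbon with the trifluoromethyl group, and the carbon with the hydrogen meets the carbon with the cyano group. C9-C8 drops to a single bond, and the product is drawn with double bonds at N5-N1 and N10-N11.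

As drawn, from left to right, this step is a Diels-Alder reaction of an azine with an alkene or allene.

What we want to ask is simple. How high is the saddle point on this path, and how far does that number move when we change the way we compute it? We need a convention before any number: energies are given in electronic energy at ωB97M-V/def2-TZVP//B3LYP-D3(BJ)/def2-SVP in the gas phase and a barrier is counted from the separated molecules, unless something else is named. For this saddle point, the calculation gives a barrier of 21.3 kcal/mol above the separated molecules, in electronic energy at ωB97M-V/def2-TZVP//B3LYP-D3(BJ)/def2-SVP in the gas phase.

Now we hold the structures still and change the method behind the energy. Keeping the structures of the saddle point and of the minima on both sides as B3LYP-D3(BJ)/def2-SVP gave them, the barrier in electronic energy above the separated molecules in the gas phase is 16.7 kcal/mol at B3LYP-D3(BJ)/def2-SVP, 15.8 kcal/mol at B3LYP-D3(BJ)/6-31G(d), 21.2 kcal/mol at M06-2X/def2-TZVP, 17.8 kcal/mol at PBE0-D3(BJ)/def2-TZVP and 21.3 kcal/mol at ωB97M-V/def2-TZVP. Let us take the differences one at a time. With B3LYP-D3(BJ)/def2-SVP as the reference, B3LYP-D3(BJ)/6-31G(d)//B3LYP-D3(BJ)/def2-SVP moves the barrier, counted from the separated molecules, by no more than 0.9 kcal/mol, in electronic energy in the gas phase: the two values count as about the same. Moving to the next method, with B3LYP-D3(BJ)/def2-SVP as the reference, M06-2X/def2-TZVP//B3LYP-D3(BJ)/def2-SVP gives a barrier, counted from the separated molecules, that is 4.5 kcal/mol higher, in electronic energy in the gas phase. The third comparison has the same form: with B3LYP-D3(BJ)/def2-SVP as the reference, PBE0-D3(BJ)/def2-TZVP//B3LYP-D3(BJ)/def2-SVP gives a barrier, counted from the separated molecules, that is 1.1 kcal/mol higher, in electronic energy in the gas phase.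

What happens to the barrier when we surround the molecules with a continuum? At B3LYP-D3(BJ)/def2-SVP, in electronic energy, a conductor-like polarizable continuum model of acetonitrile in place of the gas phase moves the barrier, counted from the separated molecules, by 0.4 kcal/mol: the two values count as about the same. Next, at B3LYP-D3(BJ)/def2-SVP, in electronic energy, the SMD (solvation model based on density) continuum model of acetonitrile in place of the gas phase raises the barrier, counted from the separated molecules, by 2.0 kcal/mol. Turning to the second solvent, at B3LYP-D3(BJ)/def2-SVP, in electronic energy, a conductor-like polarizable continuum model of toluene in place of the gas phase moves the barrier, counted from the separated molecules, by 0.3 kcal/mol: the two values count as about the same. The remaining model completes the set: at B3LYP-D3(BJ)/def2-SVP, in electronic energy, the SMD (solvation model based on density) continuum model of toluene in place of the gas phase raises the barrier, counted from the separated molecules, by 3.6 kcal/mol.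

Where does the step lead? The step has a reaction energy that comes to -9.7 kcal/mol between the minima at the two ends of the path, in electronic energy at B3LYP-D3(BJ)/def2-SVP in the gas phase. The path has a reaction energy that comes to -15.7 kcal/mol between the minima at the two ends of the path, in electronic energy at ωB97M-V/def2-TZVP//B3LYP-D3(BJ)/def2-SVP in the gas phase.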